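`[H]/N=C(N)/[C:8](N)=[C:5](/[OH:1])[NH2:7]`

Notes to self on the hydroxyl shift. Bonds to track: C8-O1 forms and C5-O1 breaks, so the hydroxyl group walks from one carbon to its neighbour. Written out, the step is `[H]/N=C(N)/[C:8](N)=[C:5](/[OH:1])[NH2:7]>>[H]/N=C(\N)[C:8](N)([OH:1])[C-:5]=[NH2+:7]`.

In the reactant `[H]/N=C(N)/[C:8](N)=[C:5](/[OH:1])[NH2:7]` the oxygen O1 and the amino nitrogen N7 both hang on C5, and C5 is drawn with a double bond to C8. C8 carries an amino group of its own plus the amidine carbon. In the product `[H]/N=C(\N)[C:8](N)([OH:1])[C-:5]=[NH2+:7]` O1 stands on C8, which now has four single bonds. C8-C5 drops to a single bond. C5-N7 rises to a double bond, and the drawing puts a formal negative charge on C5 and a formal positive charge on N7. At the saddle point the reacting atoms O1, C5 and C8 form a ring of three atoms.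

The saddle point and the minima on both sides were optimised at B3LYP-D3(BJ)/def2-SVP in the gas phase; every other level is a single point on those geometries. Questions for later: how high is the climb at the geometry's own level? What do the other levels give for the same climb? How much of it belongs to the dispersion term?

Convention for these notes: what follows is electronic energy at B3LYP-D3(BJ)/def2-SVP in the gas phase wherever nothing else is named, with each barrier counted from the minimum at the reactant end of the path.

The calculation gives a barrier of 81.3 kcal/mol in electronic energy above the minimum at the reactant end of the path at B3LYP-D3(BJ)/def2-SVP in the gas phase. Now the whole set side by side: with the saddle point and the minima on both sides kept as optimised at B3LYP-D3(BJ)/def2-SVP, the barrier in electronic energy above the minimum at the reactant end of the path in the gas phase comes to 81.5 kcal/mol at B3LYP/def2-SVP, 81.8 kcal/mol at M06-2X/def2-TZVP, 78.1 kcal/mol at ωB97M-V/def2-TZVP and 81.3 kcal/mol at B3LYP-D3(BJ)/def2-SVP.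

Reaction energies next, same order of levels. The functional stripped of its dispersion term gives a reaction energy of 41.2 kcal/mol in electronic energy between the minima at the two ends of the path at B3LYP/def2-SVP//B3LYP-D3(BJ)/def2-SVP in the gas phase. The geometry's own level gives a reaction energy of 40.6 kcal/mol in electronic energy between the minima at the two ends of the path at B3LYP-D3(BJ)/def2-SVP in the gas phase. The next functional gives a reaction energy of 38.6 kcal/mol in electronic energy between the minima at the two ends of the path at M06-2X/def2-TZVP//B3LYP-D3(BJ)/def2-SVP in the gas phase. The remaining one gives a reaction energy of 36.2 kcal/mol in electronic energy between the minima at the two ends of the path at ωB97M-V/def2-TZVP//B3LYP-D3(BJ)/def2-SVP in the gas phase.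

Now the shifts of the barrier. On the dispersion term, at B3LYP-D3(BJ)/def2-SVP, in electronic energy, the D3(BJ) dispersion term moves the barrier, counted from the minimum at the reactant end of the path, by 0.2 kcal/mol, which counts as about the same. Changing functional and basis set, going from B3LYP-D3(BJ)/def2-SVP to M06-2X/def2-TZVP//B3LYP-D3(BJ)/def2-SVP, in electronic energy in the gas phase, moves the barrier, counted from the minimum at the reactant end of the path, by 0.4 kcal/mol, which counts as about the same. For the remaining level, going from B3LYP-D3(BJ)/def2-SVP to ωB97M-V/def2-TZVP//B3LYP-D3(BJ)/def2-SVP, in electronic energy in the gas phase, lowers the barrier, counted from the minimum at the reactant end of the path, by 3.2 kcal/mol.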